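Start with the groups on and next to the reacting atoms, as drawn: `C/[N+:5]([CH2-:1])=[CH:3]/[C:6](C)=O.CS[C:4]#[C:2]C>>CS[C:4]1=[C:2](C)[C@@H:3]([C:6](C)=O)[N:5](C)[CH2:1]1`. As drawn, from left to right, this step is a 1,3-dipolar cycloaddition of an azomethine ylide to an alkyne. In the ylide, C1 is a methylene end carrying the formal negative charge. It is bonded to N5, which carries the formal positive charge and a methyl group. N5 is double-bonded to C3, and C3 bears one hydrogen and an acetyl group, attached through its carbonyl carbon C6. The alkyne is unsymmetrical: C4 carries a methylthio group and C2 carries a methyl group, with the triple bond between them. Two bonds form. C3-C2 joins the acetyl-bearing end of the ylide to the methyl-bearing alkyne carbon, and C1-C4 joins the methylene end to the sulfur-bearing alkyne carbon. New in the product is a five-membered ring of C1, N5, C3, C2 and C4, with no formal charge on N5 or C1. C2-C4 is now the double bond of that ring, C3-N5 has dropped to a single bond, and C3 is a stereocentre.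

In this class two molecules meet at the saddle point; level, geometries and harmonic frequencies: B3LYP-D3(BJ)/def2-SVP, gas phase; both barriers count from the separated molecules. To the electronic barrier is added the change in zero-point energy, the energy that a molecule's vibrations keep even at absolute zero. This step shows 2.1 kcal/mol as electronic barrier and 3.2 kcal/mol with zero-point energy, hence a correction of +1.1 kcal/mol. The corrections of 209 counted steps of the class have a median of +1.2 kcal/mol; four fifths lie from +0.7 kcal/mol to +1.6 kcal/mol; the step told here lies inside that range. Adding 1.2 kcal/mol to the electronic barrier of each of these steps gave the one with zero-point energy to within 0.5 kcal/mol in at least four cases in five: the margin to keep. 2.1 kcal/mol plus 1.2 kcal/mol makes 3.3 kcal/mol; computed: 3.2 kcal/mol; the gap, 0.1 kcal/mol, lies inside the margin.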